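We put the whole step on the board: `COc1cc2c(c(OC)c1)[C:1](=[O:6])[C@@H](c1ccccc1)CN2.[IrH+:4]1<-2<-3<-4<-5(<-[c-]6([c]5([c]4(C)[c]3(C)[c]26C)C)C)<-[NH2:3]CC[N:7]1S(=O)(=O)C>>COc1cc2c(c(OC)c1)[C@@H:1]([OH:6])[C@@H](c1ccccc1)CN2.[Ir+:4]1<-2<-3<-4<-5([N:7](S(C)(=O)=O)CC[NH:3]1)<-[c]1(C)[c-]5(C)[c]2(C)[c]3(C)[c]41C`. As the drawing has it, C1-H4 and O6-H3 form, and Ir4-H4 and N3-H3 break. As drawn, the step is a transfer of two hydrogens, one from iridium and one from nitrogen, to a carbonyl group. Arrows in the drawing mark ligand atoms that lend electrons to the metal, and neighbouring carbons with arrows are held side-on as one unit. OrbMol v2 (a neural network potential) produced the energies and structures. We look at the metal first: Ir4 holds hydride H4, and N3 on its ligand carries H3. The ligands of Ir4 at the start include pentamethylcyclopentadienyl and a mesylated ethylenediamine. The whole is neutral, as the charges drawn on the metal and on its ring cancel. The partner is a ketone, with C1 double-bonded to O6 in a six-membered ring that holds a nitrogen; this ring is fused to an aromatic ring bearing methoxy groups, and a phenyl group sits on the carbon next to C1. At the start and at the end the two molecules make up one complex. In the arrangement computed, the aromatic ring on C1 points away from the ring ligand of Ir4.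

The forecaster had the drawing, the kind of step, the method and a note on the starting form, and no number. The forecaster reasoned that, with H4 and H3 side by side, the step ran as one concerted outer-sphere delivery across a six-membered ring, after O6 had accepted a hydrogen bond from N3-H3. It judged that the electron-rich ring ligand made H4 strongly hydridic and that the sulfonyl group on N7 supported the electron-poor metal left behind. It also judged the ketone a poor acceptor, since C1 was conjugated with an aromatic ring pushed by the ring nitrogen and the methoxy groups, while the ortho methoxy group and the phenyl group crowded C1 and no attractive contact between the rings helped. It reasoned that the step ran uphill, giving up carbonyl conjugation and leaving an unsaturated amido metal, with some return from a hydrogen bond between the new alcohol and the amido nitrogen. It expected hydride movement to lead proton movement, at a moderately late saddle with H3 still largely on N3.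

Now we turn to what the calculation gives. OrbMol v2 imitates ωB97M-V/def2-TZVPD, and a small network trained at this level on like steps corrected its electronic energies. We take the energies first. The scale is gas-phase electronic energy, from the first minimum. We read off a 32.4 kcal/mol barrier. Just one starting conformer and arrangement of the partners was followed. The guess of 12.0 kcal/mol for the barrier turned out 20.4 kcal/mol too low. Counted from the start, the final form is 14.5 kcal/mol higher. We also find an activation barrier of 17.9 kcal/mol for the way back. The guess of 5.0 kcal/mol for end minus start lay 9.5 kcal/mol too low. The electronic energies include no zero-point energy, while a hydrogen moves in this step.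

Next we draw the moving hydrogens. At the transition state the hydride lies nearer to carbon than to the metal but still bridges both, and the proton is on the move. At the transition state C1-H4 is 1.27 Å, in the product form 1.11 Å. The guess of 1.50 Å for C1-H4 at the saddle point turned out 0.23 Å too long. Ir4-H4 runs from 1.60 Å in the reactant form to 1.92 Å at the saddle point. The forecast of 1.72 Å for Ir4-H4 at the transition state turned out 0.20 Å too short. N3-H3 is 1.02 Å in the reactant form and 1.19 Å in the transition structure. No length is given for O6-H3 at the saddle, where the method is less certain. In the product form O6-H3 measures 0.98 Å. O6-C1 is 1.22 Å in the reactant form, 1.32 Å in the transition structure and 1.41 Å in the product form. The angle Ir4-H4-C1 is 149° in the transition structure, and the angle N3-H3-O6 measures 162° in the transition state. Ir4-N3 moves from 2.14 Å through 2.09 Å in the transition structure to 1.98 Å. At the transition state Ir4-N7 reads 2.07 Å; it is 2.12 Å in the reactant form and 2.00 Å in the product form.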